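The bonds we have to make are drawn in this reaction: `CC[C:5](=[O:8])[CH:7]=[C:10]=[O:4].CO[C:9]#[CH:3]>>CC[c:5]1[o:8][c:9](OC)[cH:3][c:10](=[O:4])[cH:7]1`. Two bonds form, O8-C9 and C10-C3, and no bond breaks outright. The ketene carbon C10 takes up the terminal alkyne carbon C3, and the ketone oxygen O8 takes up C9, the alkyne carbon that bears the methoxy group. Around the new ring the drawn bonds shift as well: O8-C5 drops to a single bond, C5-C7 rises to a double bond, C7-C10 drops to a single bond, and C9-C3 drops to a double bond. The product `CCc1cc(=O)cc(OC)o1` has a six-membered ring.

The step drawn here, read from left to right, is a [4+2] cycloaddition of an alpha-oxoketene with an alkyne to a 4H-pyran-4-one.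

How high is the saddle point on the way there? Which kind of energy do we quote it in, and from which zero do we count?

Let us fix the convention: barriers are counted from the separated molecules; unless something else is named they are given in electronic energy, in the gas phase, at ωB97M-V/def2-TZVP//B3LYP-D3(BJ)/def2-SVP. The calculation puts the saddle point at a barrier of 11.3 kcal/mol in electronic energy above the separated molecules at ωB97M-V/def2-TZVP//B3LYP-D3(BJ)/def2-SVP in the gas phase.

Now we walk through the kinds of energy, one at a time, keeping the same zero. Zero-point energy brings us to a barrier of 12.4 kcal/mol in electronic energy with zero-point energy above the separated molecules at ωB97M-V/def2-TZVP//B3LYP-D3(BJ)/def2-SVP in the gas phase. Enthalpy comes next, with a barrier of 12.0 kcal/mol in enthalpy above the separated molecules at ωB97M-V/def2-TZVP//B3LYP-D3(BJ)/def2-SVP in the gas phase. Then we reach free energy, with a barrier of 24.1 kcal/mol in free energy (harmonic, 1 atm) above the separated molecules at ωB97M-V/def2-TZVP//B3LYP-D3(BJ)/def2-SVP in the gas phase. A different treatment of the low modes brings a barrier of 25.0 kcal/mol in free energy (low modes after Grimme, 1 atm) above the separated molecules at ωB97M-V/def2-TZVP//B3LYP-D3(BJ)/def2-SVP in the gas phase.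

The standard state names the reference condition at which each species is counted, and for dissolved molecules that condition is a fixed concentration in place of a fixed pressure. Changing the standard state as well gives a barrier of 23.1 kcal/mol in free energy (low modes after Grimme, 1 M) above the separated molecules at ωB97M-V/def2-TZVP//B3LYP-D3(BJ)/def2-SVP in the gas phase. Beside it stands a barrier of 22.2 kcal/mol in free energy (harmonic, 1 M) above the separated molecules at ωB97M-V/def2-TZVP//B3LYP-D3(BJ)/def2-SVP in the gas phase.

Every one of these barriers has the separated molecules as its zero. Where else can the count begin? The two partners form a complex at the reactant end of the path, and that minimum is a zero of its own. Counted from there, the calculation finds a barrier of 17.6 kcal/mol in electronic energy above the complex of the two partners at ωB97M-V/def2-TZVP//B3LYP-D3(BJ)/def2-SVP in the gas phase. The free energy comes to a barrier of 18.9 kcal/mol in free energy (low modes after Grimme, 1 M) above the complex of the two partners at ωB97M-V/def2-TZVP//B3LYP-D3(BJ)/def2-SVP in the gas phase.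

How far apart do the two zeros lie? Counted from the complex of the two partners the barrier in electronic energy at B3LYP-D3(BJ)/def2-SVP in the gas phase is 8.4 kcal/mol higher than counted from the separated molecules. Keep basis-set superposition in mind: with a double-zeta basis, partners that sit close use each other's basis functions, so the complex and the saddle point both come out a few kcal/mol too low relative to the separated molecules.

Where does the step lead? The path carries a reaction energy of -65.5 kcal/mol in electronic energy between the minima at the two ends of the path at B3LYP-D3(BJ)/def2-SVP in the gas phase. It also carries a reaction energy of -62.6 kcal/mol in electronic energy between the minima at the two ends of the path at ωB97M-V/def2-TZVP//B3LYP-D3(BJ)/def2-SVP in the gas phase.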